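A forecaster working on this case had the structures in front of it, together with the bonds that change, the level and the medium. It had no number of the calculation. The reaction as drawn is `CC[C@@H](C[N@H+:10](Cc1ccc(Cl)cc1)[C@:9](Oc1ccccc1)(OC(C)(C)C)[O-:3])[C@@H]1C[C@H]1c1c[nH]cn1.c1c[c:11]([nH:6]cc1)=[O:2]>>C([C@@H](C[N:10](Cc1ccc(Cl)cc1)[C@:9]([OH:3])(Oc1ccccc1)OC(C)(C)C)[C@@H]1C[C@H]1c1nc[nH]c1)C.c1c[c:11]([n:6]cc1)[OH:2]`. In kind, the step is a proton relay via 2-pyridone which converts a zwitterionic tetrahedral adduct into the neutral form.

On the left, N10 carries H10 and a positive formal charge, and O3 on C9 carries a negative formal charge. C9 also bears a phenoxy and a tert-butoxy group. N10 also bears a para-chlorobenzyl group and a chain ending in a cyclopropane ring with an imidazole on it, and none of these atoms carries a label. In the pyridone, H6 is bonded to the ring nitrogen N6, and O2 is the carbonyl oxygen on C11. On the right, O3 carries the former H6, O2 carries the former H10, and N10 bears no hydrogen and no formal charge. Two bonds form, O3-H6 and H10-O2, and two break, N10-H10 and N6-H6.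

The forecaster reasoned that nothing in the gas phase would screen the adjacent ammonium and alkoxide centres. It concluded that collapse to neutral species should be strongly downhill. The forecaster pictured a relay ring spanning N10, C9, O3, H6, N6, C11, O2 and H10. It reasoned that this ring would be large enough for near-linear contacts at little cost. The forecaster assumed that zero-point loss of the stretching modes would largely compensate the electronic cost. From this the forecaster inferred a free energy barrier for the step. The forecaster judged the ammonium fairly acidic, expecting the three oxygens on C9 to lower the basicity of N10. It reasoned that so exergonic a step should have a transition state early for H10. It expected N10-H10 to be stretched only moderately beyond its normal length. It expected H10-O2 to be long at the transition state, with the proton short of the midpoint.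

The structures and energies were produced by OrbMol v2, a neural network potential. Gas-phase free energy (low modes after Grimme, 298 K, 1 atm) is meant, counted from the minimum at the start of the path; at the reactant end the molecules lie together as one complex.

The calculation gives the relay a 4.8 kcal/mol barrier. The blind guess of 2.5 kcal/mol for the barrier turned out 2.3 kcal/mol too low. Beside the barrier stands a 3.0 kcal/mol reaction energy, from start to end of the path, where the products lie together as one complex. At this level the step is uphill from complex to complex, so the guess that it would be strongly downhill did not hold. The barrier counts from one conformer and arrangement of the partners, and a lower one is not ruled out.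

The geometries come next. The Wiberg bond orders come from GFN2-xTB.

Take the proton H6. The reactant has N6-H6 of length 1.04 Å at the path's reactant end. The saddle point shows an N6-H6 length of 1.60 Å at the transition state beside an O3-H6 length of 1.04 Å at the saddle point. The same picture carries an N6-H6 bond order of 0.15 and an O3-H6 bond order of 0.70. The product has O3-H6 of length 0.99 Å at the path's product end. The two carbon-oxygen bonds at the saddle point carry an O2-C11 bond order of 1.29 at the saddle and a C9-O3 bond order of 1.07.

Now the proton H10, on the side of N10. The reactant has N10-H10 of length 1.04 Å at the path's start. The saddle point shows an N10-H10 bond order of 0.53 at the saddle and an N10-H10 distance of 1.21 Å at the saddle. The guess of 1.20 Å for N10-H10 proved 0.01 Å too short.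

On the side of O2, the product has H10-O2 of length 1.00 Å at the product end. The saddle point shows an H10-O2 bond order of 0.35 in the transition structure and an H10-O2 distance of 1.31 Å at the transition state. The guess of 1.35 Å for H10-O2 lay 0.04 Å too long. The potential was trained to match ωB97M-V/def2-TZVPD. The energy of the saddle point was lowered by three tenths of a kcal/mol, to match DFT on steps of this kind.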